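`C[C:4]1=[C:1]=[C:5]1N.N=[CH2:3]`

Let us start with the ring of three atoms in which the bonds change at the saddle point: C1, C3 and H3. We draw the two molecules side by side, `C[C:4]1=[C:1]=[C:5]1N` and `N=[CH2:3]`. In the carbocycle, C1 sits between C4 and C5, drawn with a double bond to each; C4 carries the methyl group and C5 the amino group. In the imine, C3 holds H3. Now we draw the product, `[H]/N=[CH:3]/[CH:1]1[C:5](N)=[C:4]1C`. Here C1 is bonded to both C3 and the former H3. So C1 inserts between them: C3-H3 breaks, while C1-C3 forms and C1-H3 forms, in the same step. In the drawing, C1-C4 and C1-C5 each drop to a single bond, and C5-C4 rises to a double bond.

That is what the structures tell us. How high is the climb to this saddle point? And how much does the answer move when we keep the optimised structures and change only the level at which we evaluate their energies? Before any number goes on the board we fix our convention: barriers are counted from the separated molecules; unless something else is named they are given in electronic energy, in the gas phase, at B3LYP-D3(BJ)/def2-SVP.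

On the geometry's own level, we write down a 29.9 kcal/mol barrier in electronic energy above the separated molecules at B3LYP-D3(BJ)/def2-SVP in the gas phase. Next to it, for the level that leaves the dispersion term out, comes a 34.4 kcal/mol barrier in electronic energy above the separated molecules at B3LYP/def2-SVP//B3LYP-D3(BJ)/def2-SVP in the gas phase. The third entry on the board is a 38.3 kcal/mol barrier in electronic energy above the separated molecules at ωB97M-V/def2-TZVP//B3LYP-D3(BJ)/def2-SVP in the gas phase.

Now the shifts, in the same order. For the first pair, at B3LYP-D3(BJ)/def2-SVP, in electronic energy, the D3(BJ) dispersion term lowers the barrier, counted from the separated molecules, by 4.5 kcal/mol. For the last level, in electronic energy in the gas phase, the change from B3LYP-D3(BJ)/def2-SVP to ωB97M-V/def2-TZVP//B3LYP-D3(BJ)/def2-SVP raises the barrier, counted from the separated molecules, by 8.4 kcal/mol.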